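Look at this molecule: `Cc1ccc(C(=O)Nc2cn3ncnc3c([CH2:8][N:1]3[CH2:2][CH2:6][N:4](C(=O)C(C)C)[C@@H:5]([CH3:3])[CH2:7]3)c2C)cn1`. The origin of coordinates and energies is a neural network potential named OrbMol v2. Now walk with me from the far end. You start at the methyl group on a pyridine ring, cross a carbonyl and an amide nitrogen, and land on a fused pair of aromatic rings that share a nitrogen. That fused system carries its own methyl group, and from the carbon beside it hangs the methylene C8. Across the next bond you reach N1, and you are standing in the moving part, the saturated ring C2-C6-N4-C5-C7-N1. The step is a piperazine ring moving out of its chair. What sits on this ring? N1 holds C8 and with it the whole aromatic arm, N4 holds an isobutyryl group through its carbonyl carbon, and C5, the stereocentre beside N4, holds the methyl group C3. How do C3 and C8 stand? In the chair, C3 on C5 is axial and C8 on N1 is equatorial. Which form opens the path? The path starts from this chair, which need not be the lower one. Where does the ring go? The ring starts as a chair and ends as a boat-like form. What happens at N1 along the way? In the chair the angle sum at N1 is about 335°, at the saddle point 339°, in the boat-like form about 345°. And the ring as a whole? The total pucker of the ring moves from 0.56 Å through 0.60 Å at the saddle point to 0.72 Å. What does all this cost? The measure is gas-phase electronic energy, from the starting minimum, except where stated. The ring makes a climb of 8.4 kcal/mol in electronic energy to the saddle point, and you take 8.3 kcal/mol as the free energy of activation at 298 K (Grimme's treatment of low modes). The path was traced from a single initial conformer. Where does the walk end? The second minimum sits 6.1 kcal/mol above the first in electronic energy. In free energy at 298 K the end lies at 5.7 kcal/mol against the start. The potential was fitted to ωB97M-V/def2-TZVPD. From its end point the ring faces a barrier of 2.3 kcal/mol in electronic energy for the way back. Other ways out of this chair, and the other chair, were not computed.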